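Start with what is on the page. The azide `C=CC[N:4]=[N+:8]=[N-:5]` carries an allyl group on N4, while N5, at the other end of the chain, carries no group at all. The alkyne `Clc1ccc([C:3]#[CH:6])cc1` has the chlorophenyl ring on C3 and a plain hydrogen on C6. So each molecule has one end with a group on it and one end without, and the ends can meet in two ways.

One way, drawn with labels, is `C=CC[N:4]=[N+:8]=[N-:5].Clc1ccc([C:3]#[CH:6])cc1>>C=CC[n:4]1[n:8][n:5][cH:6][c:3]1-c1ccc(Cl)cc1`. Here N4-C3 and N5-C6 form, the substituted carbon goes to the substituted nitrogen, and the product is `C=CC[n:4]1[n:8][n:5][cH:6][c:3]1-c1ccc(Cl)cc1`. The other way forms N4-C6 and N5-C3, the substituted carbon goes to the terminal nitrogen, and the product is `C=CC[n:4]1[cH:6][c:3](-c2ccc(Cl)cc2)[n:5][n:8]1`. One product has the allyl group and the aryl ring on neighbouring ring atoms, N4 and C3. The other has C6 between N4 and C3.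

The forecaster reasoned that the frontier orbitals would not separate the two ways. It reasoned that each matching of the ends would be favoured by one orbital interaction. With N4 joined to C3, the aryl ring would be driven toward the allyl group. The forecaster thought that the N4-C3 bond would also be a little longer and weaker in the transition structure. With N5 joined to C3, the aryl ring should sit next to the unencumbered N5, and the allyl group should sit next to the bare C6. The forecaster expected that the substituted carbon at terminal nitrogen path would have the lower barrier, and it judged that the two barriers would lie close together.

Unless the sentence names something else, read every energy as electronic energy at ωB97M-V/def2-TZVP on geometries from B3LYP-D3(BJ)/def2-SVP in the gas phase and every barrier as measured from the separated molecules. On the barriers, the blind forecast that the substituted carbon at terminal nitrogen path would have the lower barrier does not hold: the barrier in electronic energy above the separated molecules at ωB97M-V/def2-TZVP//B3LYP-D3(BJ)/def2-SVP in the gas phase on the substituted carbon at substituted nitrogen path, 18.7 kcal/mol, is lower than that on the substituted carbon at terminal nitrogen path, 20.0 kcal/mol. The blind forecast of 1.2 kcal/mol for the gap by which the substituted carbon at terminal nitrogen path would lie below the other, both barriers taken in electronic energy above the separated molecules at ωB97M-V/def2-TZVP//B3LYP-D3(BJ)/def2-SVP in the gas phase, came out 2.5 kcal/mol too large.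

Now take each path to its saddle point. The bond orders are of Wiberg's kind, in the IAO basis, at B3LYP-D3(BJ)/def2-SVP. On the path with the substituted carbon at the substituted nitrogen, the triple bond C3-C6 becomes a ring bond, the chain N4-N8-N5 becomes the three nitrogens of the ring, and the reacting atoms form a ring of five atoms at the transition state. Of the two new bonds, N4-C3 at the transition state of the substituted carbon at substituted nitrogen path, 2.23 Å, is longer than N5-C6, 2.14 Å. On their progress, at the transition state of the substituted carbon at substituted nitrogen path, N5-C6 and N4-C3 are about equally far along.

The path with the substituted carbon at the terminal nitrogen uses the same atoms with the ends swapped: N4-C6 and N5-C3 form, and the reacting atoms again form a ring of five atoms at the transition state. Of this pair of new bonds, N5-C3 at the transition state of the substituted carbon at terminal nitrogen path, 2.27 Å, is longer than N4-C6, 2.15 Å. As for progress here, at the transition state of the substituted carbon at terminal nitrogen path, N4-C6 and N5-C3 are about equally far along.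

With both saddle points on the table, the substituted carbon at substituted nitrogen path is favoured over the substituted carbon at terminal nitrogen path, of the paths computed. In barrier terms, the barrier in electronic energy above the separated molecules at ωB97M-V/def2-TZVP//B3LYP-D3(BJ)/def2-SVP in the gas phase of the substituted carbon at terminal nitrogen path lies 1.3 kcal/mol above that of the substituted carbon at substituted nitrogen path. What do the two saddle points have in common? The transition state is early in both paths, and the two paths are about the same in the mean share of their change in bond order that the two forming bonds have made and the synchronicity, all at the transition state.

Past the saddle point, each path ends at its own ring, with the two new bonds in place and the triple bond gone. For the whole step, the reaction energy in electronic energy between the separate, relaxed molecules of the two sides at ωB97M-V/def2-TZVP//B3LYP-D3(BJ)/def2-SVP in the gas phase on the substituted carbon at terminal nitrogen path, -75.9 kcal/mol, is lower than that on the substituted carbon at substituted nitrogen path, -74.8 kcal/mol. One further pair of barriers comes from the method behind the geometries: the barrier in electronic energy above the separated molecules at B3LYP-D3(BJ)/def2-SVP in the gas phase on the substituted carbon at substituted nitrogen path, 12.8 kcal/mol, is lower than that on the substituted carbon at terminal nitrogen path, 14.1 kcal/mol.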